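Let us start with what the forecaster had on the board and what it lacked. It had the two drawn structures, the list of bonds that change, the level and the medium. It had none of the calculated numbers: no energy, no length, no bond order.

Here is the reactant, `COc1ccccc1[C@H:1]([C:7]#[CH:8])[O:4][CH:6]=[CH2:9]`, and here the product, `COc1ccccc1[CH:1]=[C:7]=[CH:8][CH2:9][CH:6]=[O:4]`. We read the drawing together. C1 carries the ring with the methoxy group next to the point of attachment, it carries the alkyne through C7, and it carries O4. O4 is joined to C6, and C6 is joined to the methylene end C9. On the other side, C8 is the open end of the alkyne and bears only a hydrogen. Going from left to right, C9-C8 forms and O4-C1 breaks. C6-O4 rises to a double bond, which gives the aldehyde, and C1-C7 rises to a double bond as well. C9-C6 drops to a single bond, and C7-C8 drops from a triple bond to a double bond. With C1, C7, C8, C9, C6 and O4 all taking part, the reacting atoms form a ring of six atoms at the transition state.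

Now the reasoning from the structures alone. The forecaster pictured a shift in which both bond changes happen in one passage through that ring. It reasoned that the aryl group on C1 could spread out positive charge as the bond to oxygen stretches, so that the breaking should run ahead of the making. On the same ground the barrier was expected to sit somewhat under that of the unsubstituted parent. The forecaster thought that an alkyne carbon would bend toward a new bond less willingly than an alkene carbon. It reasoned that this reluctance should keep the new carbon-carbon contact long, and that it should keep the barrier from falling too far. The forecaster argued that the carbonyl group in the making would give the reaction a strong push toward product. From that push it concluded that the transition state should be central on the path.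

So much for the reasoning at the whiteboard; we turn to the calculation, and we begin with geometry. We take the breaking bond as our starting question. In the optimised reactant we find an O4-C1 distance of 1.44 Å at the reactant end of the path, and the saddle point shows an O4-C1 distance of 1.92 Å at the transition state. The forecast of 2.00 Å for O4-C1 came out 0.08 Å too long, which counts as a hit. Then the new contact between the methylene end and the alkyne end. At the saddle point we find a C9-C8 distance of 2.46 Å, while the finished bond shows a C9-C8 distance of 1.51 Å at the product end of the path. On this distance, the blind forecast of 2.25 Å for C9-C8 at the transition state came out 0.21 Å too short.

How does the molecule move through this point? The optimised structure has a single imaginary frequency of 378i cm-1, and within that motion C9-C8 makes up 53% of the stretching of the two forming and breaking bonds in the imaginary mode.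

Next we ask how far each bond has come, and for that we need a convention: charges are IAO charges and bond orders are Wiberg bond orders in the IAO basis, at B3LYP-D3(BJ)/def2-SVP. The two bonds of interest are O4-C1 with a bond order of 0.42 at the transition state and C9-C8 with a bond order of 0.22. Put as progress, O4-C1 stands at 54% of its change in bond order, and C9-C8 stands at 22% of its change in bond order. For the pair, on average the two forming and breaking bonds stand at 38% of their change in bond order. As for where this puts the saddle point on the path, the blind forecast that the transition state would be central does not hold: the transition state is early.

What remains is the height. Before we write an energy on the board, we fix the convention: energies are given in electronic energy at ωB97M-V/def2-TZVP//B3LYP-D3(BJ)/def2-SVP in the gas phase, unless something else is named, and a barrier is counted from the reactant at its lowest located minimum. For the whole step the calculation finds a -23.9 kcal/mol reaction energy in electronic energy between the separate, relaxed molecules of the two sides at ωB97M-V/def2-TZVP//B3LYP-D3(BJ)/def2-SVP in the gas phase. The climb to the six-atom ring comes out as a 30.8 kcal/mol barrier in electronic energy above the reactant at its lowest located minimum at ωB97M-V/def2-TZVP//B3LYP-D3(BJ)/def2-SVP in the gas phase. The blind forecast of 27.5 kcal/mol for the barrier in electronic energy above the reactant at its lowest located minimum at ωB97M-V/def2-TZVP//B3LYP-D3(BJ)/def2-SVP in the gas phase came out 3.3 kcal/mol too low.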